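`CC(=O)OC[C@@H:2](C)[c:9]1[n:7][o:8][c:1](=O)[o:4]1`

C9 is a ring carbon, joined to N7 and O4 in the ring and to the secondary carbon C2 outside it. C2 bears a hydrogen, a methyl group and a methylene group that carries the ester group. The ring runs on from N7 through O8 to C1, and C1, which closes the ring to O4, bears a carbonyl oxygen. The step as drawn is `CC(=O)OC[C@@H:2](C)[c:9]1[n:7][o:8][c:1](=O)[o:4]1>>CC(=O)OC[C@@H:2](C)[N:7]=[C:9]=[O:4].O=[C:1]=[O:8]`. The step drawn here, read from left to right, is a loss of carbon dioxide from a dioxazolone to an isocyanate (the Lossen type).

Which bonds must change? C2-N7 forms, while C2-C9, N7-O8 and C1-O4 break. C9-O4 rises to a double bond in the isocyanate, and O8-C1 rises to a double bond in carbon dioxide.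

What should happen first? From the structures one would expect N7-O8 to be the weakest link of the ring and the first bond to stretch. The forecaster reasoned that C1-O4 would then loosen in turn. The forecaster argued that the migration of C2 from C9 to N7 should come behind the ring cleavage on the descending side of the barrier. Two stages would then appear along one path through a single transition state, and that transition state should sit centrally. The forecaster guessed a value for the barrier as well.

In what terms are the results put? Energies are given in electronic energy at B3LYP-D3(BJ)/def2-SVP in the gas phase, unless something else is named, and a barrier is counted from the minimum at the reactant end of the path. Bond orders are Wiberg bond orders in the IAO basis and charges are IAO charges.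

Where on the path does the transition state lie? The transition state lies at 38% of the stretch of the path in which the bonds change. Around C2, N7 and O8, at 38% of the stretch of the path in which the bonds change the electronic energy at B3LYP-D3(BJ)/def2-SVP in the gas phase is 37.6 kcal/mol above the minimum at the reactant end of the path, with C2-N7 at 2.22 Å (bond order 0.14), C2-C9 at 1.58 Å (0.80), N7-O8 at 1.93 Å (0.35), C1-O4 at 2.19 Å (0.17). The blind forecast that the transition state would be central holds: the four forming and breaking bonds have made 45% of their change in bond order at the transition state, on average: by that measure (under 40% early, over 60% late) it is central; where it lies on the way, in per cent of the stretch, is another measure.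

How high is the barrier? The calculation gives a barrier in electronic energy above the minimum at the reactant end of the path at ωB97M-V/def2-TZVP//B3LYP-D3(BJ)/def2-SVP in the gas phase that comes to 41.5 kcal/mol. Beside it stands a barrier in electronic energy above the minimum at the reactant end of the path at B3LYP-D3(BJ)/def2-SVP in the gas phase that comes to 37.6 kcal/mol. The blind forecast of 33.0 kcal/mol for the barrier in electronic energy above the minimum at the reactant end of the path at B3LYP-D3(BJ)/def2-SVP in the gas phase came out 4.6 kcal/mol too low.

Do the bonds change together or one after the other? Along the path N7-O8 changes before C2-N7. Likewise, along the path C2-C9 lags behind C1-O4. For the ring bonds N7-O8 and C1-O4, the blind forecast that N7-O8 would change before C1-O4 along the path has the numbers leaning against it: at the transition state they put C1-O4 ahead, though not by enough on every measure for a firm call. The forecast that the path would run in two stages does not hold: the path has a single stage.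

How do C2 and N7 stand at the close of the stretch of bond change? At 100% of the stretch of the path in which the bonds change the electronic energy at B3LYP-D3(BJ)/def2-SVP in the gas phase is 16.1 kcal/mol below the minimum at the reactant end of the path, with C2-N7 at 1.55 Å (bond order 0.84), C2-C9 at 2.09 Å (0.07), N7-O8 at 2.84 Å (0.00), C1-O4 at 2.55 Å (0.01). At 100% of that stretch the path is not yet at its end: the energy there lies 31.2 kcal/mol above the minimum at the product end of the path. The reaction comes out with a -47.3 kcal/mol reaction energy in electronic energy between the minima at the two ends of the path at B3LYP-D3(BJ)/def2-SVP in the gas phase.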